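A: Start from the ether as drawn, `C/[CH:11]=[CH:7]/[CH2:1][O:3][c:4]1[cH:2][cH:9][c:8](-c2ccco2)[cH:13][cH:10]1`. C1 is a methylene carbon between O3 and the alkene carbon C7, and the other alkene carbon, C11, carries a methyl group. O3 sits on the ring carbon C4. C2 is the ring carbon next to C4 and bears a hydrogen, and the furyl group stands on C8, across the ring from C4.

B: And what has to happen to those atoms?

A: The change as drawn is `C/[CH:11]=[CH:7]/[CH2:1][O:3][c:4]1[cH:2][cH:9][c:8](-c2ccco2)[cH:13][cH:10]1>>C[C@H:11]([CH:7]=[CH2:1])[C@H:2]1[C:4](=[O:3])[CH:10]=[CH:13][C:8](c2ccco2)=[CH:9]1`. C2-C11 forms and O3-C1 breaks. C1-C7 rises to a double bond, C7-C11 drops to a single bond, and C4-O3 rises to a double bond. The atoms O3, C1, C7, C11, C2 and C4 make up the six-membered ring of the reacting atoms.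

B: Both paths make and break those same bonds, then. Where is the fork?

A: In the name of the path. One goes through a chair transition state to `[CH2:1]=[CH:7][C@@H:11](C)[C@@H:2]1[CH:9]=[C:8](c2ccco2)[CH:13]=[CH:10][C:4]1=[O:3]`, the other through a boat transition state to `[CH2:1]=[CH:7][C@H:11](C)[C@@H:2]1[CH:9]=[C:8](c2ccco2)C=C[C:4]1=[O:3]`. The two products differ in the configuration at C11, the carbon bearing the methyl group.

B: What would one expect from the structures alone, before any energy is named?

A: The forecaster reasoned that the ring would hold the fragment from C4 to C2 rigid and planar. It argued that this should make the chair less ideal and narrow its usual preference without removing it. The forecaster expected repulsion and a poorer orbital alignment in the boat. It thought that the methyl group on C11 would sit pseudo-equatorial in the chair and would be forced toward the ring face or C1 in the boat. The forecaster judged that the furyl group on C8 would affect both paths about equally. The forecaster expected that the chair path would have the lower barrier, with a gap moderated by the constraint of the ring. Energies are given in electronic energy at ωB97M-V/def2-TZVP//B3LYP-D3(BJ)/def2-SVP in the gas phase and a barrier is counted from the reactant at its lowest located minimum, unless something else is named. On the order of the two barriers, the blind forecast that the chair path would have the lower barrier holds: the barrier in electronic energy above the reactant at its lowest located minimum at ωB97M-V/def2-TZVP//B3LYP-D3(BJ)/def2-SVP in the gas phase on the boat path, 42.7 kcal/mol, is higher than that on the chair path, 39.8 kcal/mol.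

B: And the size of the gap?

A: The blind forecast of 3.0 kcal/mol for the gap by which the chair path would lie below the other, both barriers taken in electronic energy above the reactant at its lowest located minimum at ωB97M-V/def2-TZVP//B3LYP-D3(BJ)/def2-SVP in the gas phase, came out 0.1 kcal/mol too large, which counts as a hit.

B: What about the two products at the end of each path?

A: For those, the reaction energy in electronic energy between the reactant and the product, each at its lowest located minimum at ωB97M-V/def2-TZVP//B3LYP-D3(BJ)/def2-SVP in the gas phase on the chair path, 11.1 kcal/mol, and that on the boat path, 10.8 kcal/mol, are about the same.

B: Then set the two transition states side by side.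

A: Side by side in the calculation, the barrier in electronic energy above the reactant at its lowest located minimum at ωB97M-V/def2-TZVP//B3LYP-D3(BJ)/def2-SVP in the gas phase of the boat path lies 2.9 kcal/mol above that of the chair path. The chair path is favoured over the boat path, of the paths computed.

B: How have the changing bonds come along at the two saddle points?

A: By bond order is meant the Wiberg bond order in the IAO basis, by charge the IAO charge, at B3LYP-D3(BJ)/def2-SVP. On the chair path, O3-C1 is further along than C2-C11 at the chair transition state. On the boat path too, O3-C1 is further along than C2-C11 at the boat transition state.

B: Do the two paths part on the breaking bond?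

A: For O3-C1, the share of its change in bond order that O3-C1 has made at the boat transition state, 83%, is larger than that at the chair transition state, 76%.

B: And the place of each saddle point on its path, the forming bond and the charges?

A: The transition state is central in both paths. For the forming bond and the charges on the ring atoms of the reaction, the two paths are about the same in the share of its change in bond order that C2-C11 has made, the charge on C2, the charge on O3, the charge on C1 and the charge on C11, all at the transition state.

B: One more check: what do the energies from the geometry optimisation itself give for the two barriers?

A: There, the barrier in electronic energy above the reactant at its lowest located minimum at B3LYP-D3(BJ)/def2-SVP in the gas phase on the chair path, 33.5 kcal/mol, is lower than that on the boat path, 35.3 kcal/mol.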